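I start with the groups on the reacting atoms. Partner A is `OC[c:1]1nc[cH:9][n:5][n:7]1`, which bears C1, N5, N7 and C9, and partner B is `[CH:2]#[C:6]C(C)(C)OC(F)(F)F`, which bears C2 and C6. The whole step, with its labels, is `OC[c:1]1nc[cH:9][n:5][n:7]1.CC(C)(OC(F)(F)F)[C:6]#[CH:2]>>CC(C)(OC(F)(F)F)[c:6]1[c:1](CO)nc[cH:9][cH:2]1.[N:5]#[N:7]`. Partner A is a six-membered ring with three nitrogens. A hydroxymethyl group sits on C1. C1 has N7 on one side and the third ring nitrogen on the other. C9 carries a hydrogen and is bonded to N5. N5 and N7 are bonded to each other. On partner B, C2 is the alkyne end and carries a hydrogen. C6 bears a carbon with two methyl groups and a trifluoromethoxy group. So the C1 and C6 pair has a substituent on each atom, and the C9 and C2 pair has a hydrogen on each.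

Now I list the bond changes. Two bonds form: C1-C6 and C9-C2. Two bonds break: C1-N7 and N5-C9. N5 and N7 leave the ring as dinitrogen. As drawn, from left to right, this step is a Diels-Alder reaction of a triazine or pyridazine with an alkyne in which dinitrogen leaves in the same kinetic step. From the saddle point the path followed at this level leads down to the aromatic ring and dinitrogen and passes the bicyclic adduct's geometry without stopping at a minimum.

I go to the saddle point. How long are the four bonds there? The optimised structure has 2.38 Å for C1-C6 and 2.05 Å for C9-C2 and 1.38 Å for C1-N7 and 1.39 Å for N5-C9 at the transition state. I need the ends of the path for scale. The two ring bonds begin with a C1-N7 distance of 1.34 Å at the reactant end of the path and an N5-C9 distance of 1.33 Å. The two new bonds finish with a C1-C6 distance of 1.42 Å at the product end of the path and a C9-C2 distance of 1.40 Å.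

Lengths alone leave me short of a measure. Bond orders are Wiberg bond orders in the IAO basis and charges are IAO charges, at B3LYP-D3(BJ)/def2-SVP. How far has each bond come? C1-C6 has made 20% of its change in bond order at the transition state, and C9-C2 has made 29% of its change in bond order. C1-N7 has made 13% of its change in bond order, and N5-C9 has made 17% of its change in bond order. On average the four forming and breaking bonds stand at 20% of their change in bond order, and the transition state is early.

What is the sequence along the path? Along the path C9-C2 changes before N5-C9, and along the path C1-C6 changes before C1-N7. Along the path N5-C9 and C1-N7 change together. I also want the overall form of the path. The path runs in two stages through a single transition state, with no minimum between them.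

Which partner gives electrons? I check the frontier orbitals. The gap from the HOMO of partner A to the LUMO of partner B at B3LYP-D3(BJ)/def2-SVP, 7.1 eV, is larger than the gap from the HOMO of partner B to the LUMO of partner A at B3LYP-D3(BJ)/def2-SVP, 5.3 eV. I check the charges on the two molecules as well. The saddle point has a net charge of -0.02 e on partner A at the transition state and a net charge of 0.02 e on partner B at the transition state.

Now the height of the climb. Unless something else is named, an energy here is a free energy (low modes after Grimme, 1 M) at ωB97M-V/def2-TZVP on geometries from B3LYP-D3(BJ)/def2-SVP in the gas phase, and a barrier is counted from the complex of the two partners. The calculation gives a 32.1 kcal/mol barrier at ωB97M-V/def2-TZVP//B3LYP-D3(BJ)/def2-SVP in the gas phase, in free energy (low modes after Grimme, 1 M), above the complex of the two partners.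

What does it cost, in electronic energy, to bend each partner into shape? The electronic distortion energy of partner A at B3LYP-D3(BJ)/def2-SVP in the gas phase, 21.7 kcal/mol, is larger than that of partner B, 17.2 kcal/mol. I close that account with the attraction between them. The 21.7 kcal/mol of electronic energy to distort partner A, the 17.2 kcal/mol of electronic energy to distort partner B and the electronic interaction energy of -21.2 kcal/mol between them add up to the barrier of 17.7 kcal/mol in electronic energy above the separated molecules at B3LYP-D3(BJ)/def2-SVP in the gas phase.

Where does the step end? I finish at the aromatic ring and dinitrogen, with a reaction energy of -96.4 kcal/mol at ωB97M-V/def2-TZVP//B3LYP-D3(BJ)/def2-SVP in the gas phase, in free energy (low modes after Grimme, 1 M), between the minima at the two ends of the path.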